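`COC(=O)[C@:3]12C[C@H](SC)[C@H:6]([CH:2]=[CH:4]1)[O:1][C:9]2=O`

Which bonds change in this step, and what stands at the atoms that react?

Start with the drawing, where the methyl ester group stands on C3 and the oxygen O1 on C6: `COC(=O)[C@:3]12C[C@H](SC)[C@H:6]([CH:2]=[CH:4]1)[O:1][C:9]2=O>>COC(=O)[C:3]1=[CH:4][CH:2]=[CH:6][C@@H](SC)C1.O=[C:9]=[O:1]`. As drawn, from left to right, this step is a retro-Diels-Alder loss of carbon dioxide from the bicyclic adduct of a 2-pyrone and an alkene.

On the left is one molecule. Its six-membered carbocycle runs from C3 through C4, C2 and C6, then through a carbon bearing the methylthio group and a methylene carbon, and closes at C3. C4 and C2 are joined by a double bond. A bridge of two atoms, C9 and O1, spans this ring: C9 is bound to C3, O1 is bound to C6, and C9 also carries a doubly bound oxygen. C3 has four carbon neighbours, namely the ester carbon, C4, C9 and the methylene carbon. C6 has one hydrogen, and its other neighbours are O1, C2 and the carbon bearing the methylthio group.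

On the right are two molecules. One is carbon dioxide, `O=[C:9]=[O:1]`, made up of C9, O1 and the doubly bound oxygen of the bridge. The other is a cyclohexadiene, `COC(=O)[C:3]1=[CH:4][CH:2]=[CH:6][C@@H](SC)C1`, in which the ester group stands on a doubly bound carbon, C3.

Two bonds break: C3-C9 and C6-O1. No bond joins a new pair of atoms. C3-C4 rises to a double bond, and so does C2-C6, while C4-C2 drops to a single bond. O1-C9 rises to a double bond.

Both levels are run on one set of geometries, from B3LYP-D3(BJ)/def2-SVP; reaction energies are differences between the separate, relaxed molecules of the two sides; all energies are electronic energies in the gas phase. At B3LYP-D3(BJ)/def2-SVP this step's reaction energy is -12.0 kcal/mol; at ωB97M-V/def2-TZVP it is -8.0 kcal/mol: a shift of +4.0 kcal/mol. For this class (384 counted steps), the same change of level shifts the reaction energy by +1.5 kcal/mol in the median, by +0.7 kcal/mol to +2.7 kcal/mol in eight of ten; among those counted, this step lies over that span. Given a further step of the class, the class's rule gives that step's reaction energy at ωB97M-V/def2-TZVP as the one at B3LYP-D3(BJ)/def2-SVP plus 1.5 kcal/mol, allowing 1.2 kcal/mol, that span's farthest reach from its median; the margin is on the shift between the two levels alone, not on how accurate either level is. Applied to this step, the rule turns -12.0 kcal/mol into -10.5 kcal/mol (plus 1.5 kcal/mol); at ωB97M-V/def2-TZVP the calculation gives -8.0 kcal/mol; the difference, 2.5 kcal/mol, is outside the margin.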